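Bonds to make and break in `C=[CH:6][C@@H:3](C)[C@@H:9](C)[NH2:5]>>C/[CH:3]=[CH:9]\C.C=[CH:6][NH2:5]`: N5-C6 forms, C3-C6 breaks and C9-N5 breaks. C9-C3 rises to a double bond. Reading the labels off the reactant `C=[CH:6][C@@H:3](C)[C@@H:9](C)[NH2:5]`: N5 is the amino nitrogen on C9, C9 and C3 each carry a methyl group, and C6 is the inner carbon of the vinyl group on C3. N5, C9, C3 and C6 make a chain, so N5-C6 closes a ring of four atoms. One molecule goes in and two come out: `C/[CH:3]=[CH:9]\C`, drawn with its two methyl groups on the same side of the double bond, and `C=[CH:6][NH2:5]`. C6 trades its partner C3 for N5 and keeps its double bond to the methylene end. N5 keeps both its hydrogens, so no bond to hydrogen is on my list. C3 and C9 each give up one partner and end up joined by the double bond. The whole change runs through those four atoms.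

Conventions for these notes come next. The level is B3LYP-D3(BJ)/def2-SVP in the gas phase and the energies are given in electronic energy, unless something else is named; a barrier is counted from the minimum at the reactant end of the path. The bond orders are of Wiberg's kind, in the IAO basis.

The atoms to watch are N5 and C6, with C3-C6 and C9-N5 beside them. In the calculation, at 2% of the stretch of the path in which the bonds change the electronic energy at B3LYP-D3(BJ)/def2-SVP in the gas phase is 27.7 kcal/mol above the minimum at the reactant end of the path, with N5-C6 at 2.07 Å (bond order 0.15), C3-C6 at 1.54 Å (0.99), C9-N5 at 1.47 Å (0.99).

Where on the stretch does the transition state lie? The transition state comes at 45% of the stretch of the path in which the bonds change. How high is the climb to it? The calculation gives a 76.0 kcal/mol barrier in electronic energy above the minimum at the reactant end of the path at B3LYP-D3(BJ)/def2-SVP in the gas phase. Beside it stands an 82.7 kcal/mol barrier in electronic energy above the minimum at the reactant end of the path at ωB97M-V/def2-TZVP//B3LYP-D3(BJ)/def2-SVP in the gas phase.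

And how do N5-C6, C3-C6 and C9-N5 stand at that spot? At 45% of the stretch of the path in which the bonds change the electronic energy at B3LYP-D3(BJ)/def2-SVP in the gas phase is 76.0 kcal/mol above the minimum at the reactant end of the path, with N5-C6 at 1.52 Å (bond order 0.88), C3-C6 at 1.67 Å (0.77), C9-N5 at 1.93 Å (0.52). Which of the three has come furthest there, and which trails? At the transition state, C9-N5 is less advanced than N5-C6, and at the transition state, C3-C6 is less advanced than C9-N5. How far along is the transition state when measured by bond order? The three forming and breaking bonds have made 50% of their change in bond order at the transition state, on average: by that measure (under 40% early, over 60% late) it is central; where it lies on the way, in per cent of the stretch, is another measure.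

Do the bonds change together or one after the other? Along the path C9-N5 lags behind N5-C6, and along the path C3-C6 lags behind C9-N5. At what point of the stretch is each of them half changed? N5-C6 is half changed at 25% of the stretch of the path in which the bonds change, C9-N5 is half changed at 45% of that stretch, and C3-C6 is half changed at 62% of that stretch. Along the path the bonds change in one stage.

Now C3-C6 and C9-N5 once more, with N5-C6 beside them. Along the computed path, at 75% of the stretch of the path in which the bonds change the electronic energy at B3LYP-D3(BJ)/def2-SVP in the gas phase is 56.3 kcal/mol above the minimum at the reactant end of the path, with N5-C6 at 1.45 Å (bond order 1.00), C3-C6 at 2.08 Å (0.24), C9-N5 at 2.32 Å (0.08). Careful: the point at 75% of that stretch is not the path's end: its energy stands 42.2 kcal/mol above the minimum at the product end of the path. The whole step comes with a reaction energy of 14.1 kcal/mol in electronic energy between the minima at the two ends of the path at B3LYP-D3(BJ)/def2-SVP in the gas phase.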